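`CC(C)(C)[C:7]#[N+:1][CH2-:8].c1coc([C:2]#[CH:3])n1>>CC(C)(C)[C:7]1=[N:1][CH2:8][CH:3]=[C:2]1c1ncco1`

`Fc1ccc([C:7]#[N+:1][CH2-:8])cc1.c1coc([C:2]#[CH:3])n1>>Fc1ccc([C:7]2=[N:1][CH2:8][CH:3]=[C:2]2c2ncco2)cc1`

The two reactions drawn here belong to one class: read from left to right, each is a 1,3-dipolar cycloaddition of a nitrile ylide to an alkyne.

The tert-butyl member and the 4-fluorophenyl member use the same alkyne: an oxazole ring with an ethynyl group on the ring carbon between its oxygen and its nitrogen. C2 is the alkyne carbon joined to that ring, and C3 is the alkyne carbon at the end, carrying one hydrogen. The other partner in both reactions is a nitrile ylide built on the chain C7, N1, C8. C7 is triple-bonded to N1, N1 carries the formal plus charge, and C8 is a methylene end with the formal minus charge.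

In both members, two bonds form and none breaks: C7-C2 forms, and C8-C3 forms. C2-C3 is drawn triple in the alkyne and double in the product.

The one group that is changed sits on C7, an atom that gains a bond. The tert-butyl member has a tert-butyl group there. The 4-fluorophenyl member has a benzene ring joined to C7, with fluorine on the ring carbon opposite that join.

Each product is a neutral five-membered ring made of C7, N1, C8, C3 and C2. The ring holds one carbon-nitrogen double bond, one carbon-carbon double bond and the methylene C8. C7 keeps the changed group, and C2 keeps the oxazole ring.

For either member a barrier is the height above the separated molecules; all barriers here are electronic energies in the gas phase; gaps of 1.0 kcal/mol or less are left uncalled; each structure is the one optimised at B3LYP-D3(BJ)/def2-SVP, whatever the level of its energy.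

At M06-2X/def2-TZVP the barrier is 2.9 kcal/mol for the tert-butyl member and 4.4 kcal/mol for the 4-fluorophenyl member, a gap of 1.5 kcal/mol with the tert-butyl member as the lower.

The tert-butyl member comes to a barrier of 2.2 kcal/mol at ωB97M-V/def2-TZVP, the 4-fluorophenyl member to one of 3.9 kcal/mol: the tert-butyl member has the lower one, by 1.7 kcal/mol.

Set against M06-2X/def2-TZVP, ωB97M-V/def2-TZVP moves the tert-butyl member's barrier by -0.7 kcal/mol and the 4-fluorophenyl member's by -0.5 kcal/mol: the gap (the 4-fluorophenyl member's barrier less the tert-butyl member's) goes from +1.5 kcal/mol to +1.7 kcal/mol and so moves by 0.2 kcal/mol.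

Over 173 counted pairs, made of 185 reactions of this class, a single barrier moves by a median of 0.4 kcal/mol, the gap of a pair by a median of 0.2 kcal/mol, signs left aside; eight of ten gaps keep within 0.3 kcal/mol; where the gap is called at M06-2X/def2-TZVP, in 101 pairs, the order holds at ωB97M-V/def2-TZVP in 97, turns in none and is too close to call in 4; the count holds this pair too.

Where a further pair of the class comes in, the gap at ωB97M-V/def2-TZVP is usually found within 0.3 kcal/mol of the gap at M06-2X/def2-TZVP; a barrier by itself moves by 0.4 kcal/mol in the median, at least twice as far as a gap (0.2 kcal/mol); none of these numbers says how accurate either level is.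

This pair's gap moves by 0.2 kcal/mol, within the 0.3 kcal/mol that eight of ten keep; the tert-butyl member has the lower barrier at M06-2X/def2-TZVP and at ωB97M-V/def2-TZVP alike: the order holds.

How often such an estimate holds was counted on some computed cases of the class; for further cases it may hold less often.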